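In `COC(=O)[C:8](C)=[N+:3]=[N-:6]` the carbon C8 bears a methyl group and an ester group, and it is joined through N3 to the terminal nitrogen N6. In `COC(OC)[C:9]#[CH:2]` the triple bond links C2, a bare terminal carbon with its hydrogen, to C9, which carries the acetal group with its two methoxy oxygens. C8 and N6 are the two ends of the diazo unit, and each must bond to one alkyne carbon. Two orientations are open. In the substituted carbon at nitrogen path, `COC(=O)[C:8](C)=[N+:3]=[N-:6].COC(OC)[C:9]#[CH:2]>>COC(=O)[C@@:8]1(C)[N:3]=[N:6][C:9](C(OC)OC)=[CH:2]1`, C8-C2 and N6-C9 form, and the acetal-bearing carbon ends up bonded to nitrogen. In the substituted carbon at carbon path, `COC(=O)[C:8](C)=[N+:3]=[N-:6].COC(OC)[C:9]#[CH:2]>>COC(=O)[C@:8]1(C)[N:3]=[N:6][CH:2]=[C:9]1C(OC)OC`, C8-C9 and N6-C2 form, and the acetal-bearing carbon ends up bonded to C8. Either way two bonds form and a five-membered ring closes, made up of C8, N3, N6 and the two alkyne carbons. As drawn, C8-N3 drops to a single bond, and the triple bond between C2 and C9 becomes a double bond.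

From these structures the forecaster reasoned that C8 would act as the nucleophilic end of the dipole and N6 as its electrophilic end. The forecaster argued that the inductive pull of the acetal group would leave C2 with the larger coefficient in the empty orbital. It judged that a C8-C9 bond would bring the quaternary carbon C8 next to the acetal group, and it thought that this would add an unfavourable arrangement to an electronic mismatch. A C8-C2 bond should let C8 reach the open terminal carbon, and the slim nitrogen N6 should then bond to C9. The forecaster expected that the substituted carbon at nitrogen path would have the lower barrier.

The setting, unless another is named: electronic energy, ωB97M-V/def2-TZVP//B3LYP-D3(BJ)/def2-SVP, the gas phase, with a barrier measured from the separated molecules. On the two barriers, the blind forecast that the substituted carbon at nitrogen path would have the lower barrier does not hold: the barrier in electronic energy above the separated molecules at ωB97M-V/def2-TZVP//B3LYP-D3(BJ)/def2-SVP in the gas phase on the substituted carbon at carbon path, 14.7 kcal/mol, and that on the substituted carbon at nitrogen path, 15.5 kcal/mol, are about the same.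

The transition states come next. The charges are IAO charges and the bond orders are of Wiberg's kind, in the IAO basis, at B3LYP-D3(BJ)/def2-SVP. In both paths the reacting atoms form a ring of five atoms at the transition state, and the carbonyl group on C8 is s-trans. The transition state is early in both paths. Each path has its two new bonds to trace. C8-C9 has covered 29% of the way to its product bond order at the transition state of the substituted carbon at carbon path, and N6-C2 has covered 28% of the way to its product bond order. C8-C2 has covered 30% of the way to its product bond order at the transition state of the substituted carbon at nitrogen path, and N6-C9 has covered 25% of the way to its product bond order.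

Set side by side, the barrier in electronic energy above the separated molecules at ωB97M-V/def2-TZVP//B3LYP-D3(BJ)/def2-SVP in the gas phase of the substituted carbon at nitrogen path and that of the substituted carbon at carbon path lie 0.8 kcal/mol apart, which counts as about the same. The substituted carbon at carbon path and the substituted carbon at nitrogen path lie too close to name a winner.

The charges at the two saddle points are the next question. The two paths are about the same in the charge on C8 and the charge on N6, all at the transition state. What changes between the orientations is the partner of each alkyne carbon, and these two atoms deserve a look of their own. The calculation assigns a charge of -0.08 e on C9 at the transition state of the substituted carbon at carbon path and a charge of -0.22 e on C2. The other orientation has a charge of -0.23 e on C2 at the transition state of the substituted carbon at nitrogen path and a charge of -0.07 e on C9.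

The two ends of the paths are isomeric rings that differ in the neighbour of the acetal-bearing carbon. They are `COC(=O)[C@]1(C)N=NC=C1C(OC)OC` and `COC(=O)[C@]1(C)C=C(C(OC)OC)N=N1`, and the reaction energy in electronic energy between the separate, relaxed molecules of the two sides at ωB97M-V/def2-TZVP//B3LYP-D3(BJ)/def2-SVP in the gas phase on the substituted carbon at carbon path, -53.7 kcal/mol, is lower than that on the substituted carbon at nitrogen path, -50.7 kcal/mol. The same two saddle points also have a second pair of barriers, and the barrier in electronic energy above the separated molecules at B3LYP-D3(BJ)/def2-SVP in the gas phase on the substituted carbon at nitrogen path, 12.1 kcal/mol, is higher than that on the substituted carbon at carbon path, 9.5 kcal/mol.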